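`NC[C:7](O[CH2:9][CH2:8][OH:4])=[O:2]`

Question: what does changing the aminomethyl group on C7 into a trans iminomethyl group do to the barrier and to the transition state of this fragmentation?

Begin with the structures. In `NC[C:7](O[CH2:9][CH2:8][OH:4])=[O:2]` the carbonyl carbon C7 carries the aminomethyl group, the carbonyl oxygen O2 and the ester oxygen, and the ester oxygen continues through C9 and C8 to the hydroxyl O4-H4. In `[H]/N=C/[C:7](O[CH2:9][CH2:8][OH:4])=[O:2]` C7 carries the iminomethyl (trans) group in that place. The whole step is `NC[C:7](O[CH2:9][CH2:8][OH:4])=[O:2]>>NC[C:7]1([OH:2])O[CH2:9]1.[O:4]=[CH2:8]`. C9-C7 forms and closes a three-membered ring, O2-H4 forms, C9-C8 breaks, and O4-H4 breaks. The six reacting atoms make a ring at the transition state. The varied group sits directly on C7, an atom that takes on a new bond, and next to O2, which receives H4.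

Three things are open. How high is each barrier? How far has each bond come at the saddle point? Where does the step end?

For the energies, what follows is electronic energy at ωB97M-V/def2-TZVP on geometries from B3LYP-D3(BJ)/def2-SVP in the gas phase wherever nothing else is named, with each barrier counted from the minimum at the reactant end of the path. The calculation finds that from the iminomethyl (trans) member to the aminomethyl member the barrier in electronic energy above the minimum at the reactant end of the path at ωB97M-V/def2-TZVP//B3LYP-D3(BJ)/def2-SVP in the gas phase goes down by 1.5 kcal/mol, from 78.0 kcal/mol to 76.5 kcal/mol.

For the bonds, the bond orders are of Wiberg's kind, in the IAO basis and the charges are IAO charges, at B3LYP-D3(BJ)/def2-SVP. The group stands on C7. The bond to ask about at this point is C9-C7, along with its partner C9-C8, and the calculation finds that the two members are about the same in the share of its change in bond order that C9-C7 has made, the share of its change in bond order that C9-C8 has made, the charge on C9, the charge on C8, the charge on H4 and the charge on O2, all at the transition state. Next to C7 stands O2, the atom that takes up H4, and here the share of its change in bond order that O2-H4 has made at the transition state of the iminomethyl (trans) member, 38%, is smaller than that at the transition state of the aminomethyl member, 50%. At the other end of the hydrogen transfer, the share of its change in bond order that O4-H4 has made at the transition state of the iminomethyl (trans) member, 39%, is smaller than that at the transition state of the aminomethyl member, 50%.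

How do the bonds stand within each member? In one, at the transition state of the aminomethyl member, C9-C7, O2-H4 and O4-H4 are about equally far along. In the other, C9-C7 is further along than O2-H4 at the transition state of the iminomethyl (trans) member, and C9-C8 is further along than O4-H4 at the transition state of the iminomethyl (trans) member. On the whole path, the transition state is central in both members.

Now the charges on the atoms that differ. On the substituted carbon, the charge on C7 at the transition state of the iminomethyl (trans) member, 0.45 e, is more negative than that at the transition state of the aminomethyl member, 0.48 e. On the departing oxygen, the charge on O4 at the transition state of the aminomethyl member, -0.46 e, is more negative than that at the transition state of the iminomethyl (trans) member, -0.42 e.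

As for the end of the step, the reaction energy in electronic energy between the minima at the two ends of the path at ωB97M-V/def2-TZVP//B3LYP-D3(BJ)/def2-SVP in the gas phase for the aminomethyl member, 44.5 kcal/mol, is higher than that for the iminomethyl (trans) member, 42.2 kcal/mol.

Which share of bond change at the transition state goes along with the barrier in this pair?

In this pair the lower barrier in electronic energy above the minimum at the reactant end of the path at ωB97M-V/def2-TZVP//B3LYP-D3(BJ)/def2-SVP in the gas phase goes with the larger share of its change in bond order that O2-H4 has made at the transition state.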